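I look at the drawings before anything else. The diene is `[CH2:8]=[CH:3][C:9](=[CH2:2])Cl`, with chlorine on C9. The dienophile is `O=C/[CH:6]=[CH:1]/C(F)(F)F` in the trifluoromethyl member and `CO/[CH:1]=[CH:6]/C=O` in the methoxy member. Each dienophile has an aldehyde on C6. The one change is the group on C1. Two bonds form: C8-C1 and C2-C6. C8 and C2 are the two ends of the diene. In the same step C1-C6, C8-C3 and C9-C2 drop to single bonds and C3-C9 rises to a double bond. The changed group stands right on an atom that gains a bond.

A forecaster would start from that group. The forecaster reasoned that the oxygen of the methoxy group would push density through the double bond and on to the carbonyl. It reasoned that this would make the dienophile less electrophilic and should raise the barrier. The forecaster thought the trifluoromethyl group would do the opposite and pull density out of the double bond. It argued that this diene would be sensitive to how electron-poor the dienophile is. The forecaster expected the trifluoromethyl member to have the lower barrier, and it guessed a size for the gap.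

Energies are given in electronic energy at ωB97M-V/def2-TZVP//B3LYP-D3(BJ)/def2-SVP in the gas phase, unless something else is named, and a barrier is counted from the separated molecules. Each member's transition state is the endo one; the exo paths are not compared here. On the two members: the blind forecast that the trifluoromethyl member would have the lower barrier holds: the barrier in electronic energy above the separated molecules at ωB97M-V/def2-TZVP//B3LYP-D3(BJ)/def2-SVP in the gas phase for the trifluoromethyl member, 14.3 kcal/mol, is lower than that for the methoxy member, 25.4 kcal/mol. The blind forecast of 5.0 kcal/mol for the gap by which the trifluoromethyl member would lie below the other, both barriers taken in electronic energy above the separated molecules at ωB97M-V/def2-TZVP//B3LYP-D3(BJ)/def2-SVP in the gas phase, came out 6.1 kcal/mol too small. The barrier in electronic energy above the separated molecules at ωB97M-V/def2-TZVP//B3LYP-D3(BJ)/def2-SVP in the gas phase of the methoxy member lies 11.1 kcal/mol above that of the trifluoromethyl member. Next to that stands a second pair of barriers: the barrier in electronic energy above the separated molecules at B3LYP-D3(BJ)/def2-SVP in the gas phase for the trifluoromethyl member, 6.8 kcal/mol, is lower than that for the methoxy member, 18.8 kcal/mol.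

Now I open each transition state. The bond orders are of Wiberg's kind, in the IAO basis and the charges are IAO charges, at B3LYP-D3(BJ)/def2-SVP. The transition state is early in both members. I take C8-C1 now. Its carbon C1 carries the changed group. In the calculation, the share of its change in bond order that C8-C1 has made at the transition state of the methoxy member, 47%, is larger than that at the transition state of the trifluoromethyl member, 39%. Then C2-C6, at the carbon with the aldehyde. Here too the calculation is plain: the share of its change in bond order that C2-C6 has made at the transition state of the methoxy member, 32%, is larger than that at the transition state of the trifluoromethyl member, 25%. Inside the methoxy member, C8-C1 is further along than C2-C6 at the transition state of the methoxy member.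

Where does the step end? By the calculation, the reaction energy in electronic energy between the separate, relaxed molecules of the two sides at ωB97M-V/def2-TZVP//B3LYP-D3(BJ)/def2-SVP in the gas phase for the methoxy member, -38.9 kcal/mol, is higher than that for the trifluoromethyl member, -50.6 kcal/mol.

Now the charges on the reacting carbons. I begin with the carbon that bears the group. The charge on C1 at the transition state of the trifluoromethyl member, -0.17 e, is more negative than that at the transition state of the methoxy member, 0.10 e. I move to C2, at one end of the diene. The charge on C2 at the transition state of the trifluoromethyl member, -0.27 e, and that at the transition state of the methoxy member, -0.26 e, are about the same. That leaves C6, which bears the aldehyde. The charge on C6 at the transition state of the methoxy member, -0.23 e, is more negative than that at the transition state of the trifluoromethyl member, -0.17 e. Does the charge on C6 go along with the barrier here? In this pair the lower barrier in electronic energy above the separated molecules at ωB97M-V/def2-TZVP//B3LYP-D3(BJ)/def2-SVP in the gas phase goes with the less negative charge on C6 at the transition state.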